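Which bonds have to be made and broken in this step, and between which labelled atoms? Here is the reaction: `O=[N+]([O-])[C@@H]1[C@@H](C(F)(F)F)[C@@H:4]2[CH:8]=[N:7][C@H:6]1[N:1]=[N:5]2>>O=[N+]([O-])[C@@H]1[C@@H](C(F)(F)F)[CH:4]=[CH:8][N:7]=[CH:6]1.[N:5]#[N:1]`. The step drawn here, read from left to right, is a retro-Diels-Alder loss of dinitrogen from the bicyclic adduct of an azine and an alkene. You break two bonds, C4-N5 and N1-C6. Do you find a bond between two atoms that were apart on the left? You find none: the other changes are changes of bond order between atoms already joined.

What is the molecule on the left? It is a bicycle with three bridges of two atoms each. The bridgeheads are C4 and C6, and each carries one hydrogen. One bridge is the azo unit: N1 and N5 are joined by a double bond, with N5 on C4 and N1 on C6. The second bridge is the imine unit, with C8 on C4, N7 on C6 and a double bond between C8 and N7. The third bridge holds two saturated carbons: the one on C4 bears the trifluoromethyl group, and the one on C6 bears the nitro group.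

And on the right? You have two molecules. One is dinitrogen, in which N5-N1, a double bond on the left, is a triple bond. The other is a six-membered ring with a single ring nitrogen. In that ring, C4-C8 rises to a double bond, C6-N7 rises to a double bond, and N7-C8 drops to a single bond. On the left, C4 and C6 are stereocentres; on the right, both are doubly bonded carbons and neither is a stereocentre.

Electronic energies in the gas phase are used throughout; the geometries come from B3LYP-D3(BJ)/def2-SVP and stay the same at both levels; by reaction energy is meant the difference between the separate, relaxed molecules of the two sides. This step's reaction energy is -32.5 kcal/mol at B3LYP-D3(BJ)/def2-SVP and -35.5 kcal/mol at ωB97M-V/def2-TZVP: the reaction energy shifts by -3.0 kcal/mol. In this class, with 538 steps counted, the same change of level shifts the reaction energy by -3.1 kcal/mol in the median, by -3.6 kcal/mol to -2.4 kcal/mol in eight of ten; this step, one of those counted, lies inside that span. As to a further step of the class, take 3.1 kcal/mol off the value at B3LYP-D3(BJ)/def2-SVP, and the result estimates its reaction energy at ωB97M-V/def2-TZVP, with a margin of 0.7 kcal/mol, that span's farthest reach from its median; the margin is on the shift between the two levels alone, not on how accurate either level is. For this step the rule yields -32.5 kcal/mol less 3.1 kcal/mol, that is -35.6 kcal/mol; at ωB97M-V/def2-TZVP the calculation gives -35.5 kcal/mol, 0.1 kcal/mol away, inside the margin.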